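A sceptic starts with what can be pinned down before any bond is discussed: where do the frontier orbitals lie, and on which molecule? The two molecules need names for that. Partner A is `FC(F)(F)[C:6]#[N+:8][S-:7]`, which bears C6, S7 and N8, and partner B is `CC[C:5](=[O:3])C1CC1`, which bears O3 and C5. On partner A the calculation places the HOMO of partner A at -6.9 eV at B3LYP-D3(BJ)/def2-SVP and the LUMO of partner A at -1.7 eV at B3LYP-D3(BJ)/def2-SVP. Partner B has the HOMO of partner B at -6.7 eV at B3LYP-D3(BJ)/def2-SVP and the LUMO of partner B at -0.5 eV at B3LYP-D3(BJ)/def2-SVP. Which pairing of filled and empty orbital lies closer? The gap from the HOMO of partner A to the LUMO of partner B at B3LYP-D3(BJ)/def2-SVP, 6.4 eV, is larger than the gap from the HOMO of partner B to the LUMO of partner A at B3LYP-D3(BJ)/def2-SVP, 5.1 eV.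

Orbitals leave the atoms open, so the drawing comes next: `FC(F)(F)[C:6]#[N+:8][S-:7].CC[C:5](C1CC1)=[O:3]>>CC[C@:5]1(C2CC2)[S:7][N:8]=[C:6](C(F)(F)F)[O:3]1`. The step drawn here, read from left to right, is a 1,3-dipolar cycloaddition of a nitrile sulfide to a carbonyl group. C6 carries the trifluoromethyl group and is drawn triple-bonded to N8, which carries S7. C5 carries an ethyl group and a cyclopropyl ring and is drawn double-bonded to O3. Two bonds form, C6-O3 and S7-C5. O3-C5 drops to a single bond, and C6-N8 is drawn double in the product. The product as drawn holds a five-membered ring.

What has to be known now? Is there an intermediate on the way? The path has a single stage. How long are the new contacts at the saddle point? The optimised structure has lengths of 1.88 Å for C6-O3 and 2.82 Å for S7-C5 at the transition state. The product end has C6-O3 measuring 1.35 Å at the product end of the path and S7-C5 measuring 1.90 Å.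

Lengths alone are a poor gauge of progress, and a second measure is needed. Bond orders are Wiberg bond orders in the IAO basis and charges are IAO charges, at B3LYP-D3(BJ)/def2-SVP. C6-O3 stands at 33% of its change in bond order at the transition state, and S7-C5 stands at 26% of its change in bond order. The drawn multiple bonds show C6-N8 with a bond order of 2.19 and O3-C5 with a bond order of 1.50. Where on the path does that put the saddle point? The two forming bonds have made 30% of their change in bond order on average, and this is an early transition state.

Which partner actually gives electrons there? Partner B has given up 0.04 e of charge at the transition state, and partner A has taken up 0.04 e of charge at the transition state.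

Only now comes the question of cost. What follows is free energy (harmonic, 1 M) at ωB97M-V/def2-TZVP on geometries from B3LYP-D3(BJ)/def2-SVP in the gas phase wherever nothing else is named, with each barrier counted from the complex of the two partners. How high is the climb? The calculation gives a 15.3 kcal/mol barrier in free energy (harmonic, 1 M) above the complex of the two partners at ωB97M-V/def2-TZVP//B3LYP-D3(BJ)/def2-SVP in the gas phase. What does bending each partner into shape cost, in electronic energy, and what comes back from their contact? The 17.1 kcal/mol of electronic energy to distort partner A, the 6.5 kcal/mol of electronic energy to distort partner B and the electronic interaction energy of -19.9 kcal/mol between them add up to the barrier of 3.7 kcal/mol in electronic energy above the separated molecules at B3LYP-D3(BJ)/def2-SVP in the gas phase. Where does the step end? The path closes with a reaction energy in free energy (harmonic, 1 M) between the minima at the two ends of the path at ωB97M-V/def2-TZVP//B3LYP-D3(BJ)/def2-SVP in the gas phase that comes to -30.4 kcal/mol.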